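Start with the drawing, and read it with me: `FC(F)(F)c1ccc[c:9]2c1[c:3]([C:5](=[O:1])[O-:8])[n:4][o:7]2>>[O:1]=[C:5]=[O:8].FC(F)(F)c1ccc[c:9]([O-:7])c1[C:3]#[N:4]`. What sits on the reacting atoms? C3 carries the carboxylate carbon C5, which bears O1 and O8, and the formal negative charge stands on O8. C3 is also bonded to N4, N4 to O7, and O7 to the benzene carbon C9. That chain closes a five-membered ring fused to the benzene ring. The trifluoromethyl group stands on the benzene carbon next to the ring-fusion carbon that holds C3.

As drawn, from left to right, this step is a Kemp decarboxylation, in which a 1,2-benzisoxazole-3-carboxylate loses carbon dioxide in one step as the N-O bond breaks.

What has to change? Two bonds break, C5-C3 and N4-O7. On the product side C3 and N4 are joined by a triple bond, O7 carries the negative charge, and O1, C5 and O8 have left as carbon dioxide.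

What would you predict from the structures alone? The forecaster pictured a transition state in which negative charge would move from the carboxylate toward O7 and into the benzene ring. It thought that the trifluoromethyl group would spread that charge by induction and would lower the barrier. The forecaster argued that a polar aprotic medium would solvate the bare carboxylate poorly compared with the delocalized transition state. It reasoned that this would keep the barrier from growing.

And the energy of the whole step? The forecaster reasoned that releasing carbon dioxide and trading a weak nitrogen-oxygen bond for a carbon-nitrogen triple bond would pay heavily. It expected the trifluoromethyl and cyano groups to stabilize the product phenoxide. It expected the products to lie clearly beneath the reactant.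

How high is the climb, then? The level is ωB97M-V/def2-TZVP//B3LYP-D3(BJ)/ma-def2-SVP (with p functions on hydrogen) in a conductor-like polarizable continuum model of acetonitrile and the energies are given in electronic energy, unless something else is named; a barrier is counted from the reactant at its lowest located minimum; the geometries were optimised in that medium too. The calculation arrives at a barrier in electronic energy above the reactant at its lowest located minimum at ωB97M-V/def2-TZVP//B3LYP-D3(BJ)/ma-def2-SVP (with p functions on hydrogen) in a conductor-like polarizable continuum model of acetonitrile that comes to 26.8 kcal/mol. The blind forecast of 19.0 kcal/mol for the barrier in electronic energy above the reactant at its lowest located minimum at ωB97M-V/def2-TZVP//B3LYP-D3(BJ)/ma-def2-SVP (with p functions on hydrogen) in a conductor-like polarizable continuum model of acetonitrile came out 7.8 kcal/mol too low.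

Now keep the geometries and change the method. Keeping the structures of the saddle point and of the minima on both sides as B3LYP-D3(BJ)/ma-def2-SVP (with p functions on hydrogen) gave them, the barrier in electronic energy above the reactant at its lowest located minimum in a conductor-like polarizable continuum model of acetonitrile is 21.4 kcal/mol at B3LYP-D3(BJ)/ma-def2-SVP (with p functions on hydrogen), 18.0 kcal/mol at B3LYP-D3(BJ)/def2-TZVP, 27.0 kcal/mol at ωB97X-D/def2-TZVP and 26.8 kcal/mol at ωB97M-V/def2-TZVP.

What does the surrounding medium do? Going from the gas phase to a conductor-like polarizable continuum model of dichloromethane at B3LYP-D3(BJ)/ma-def2-SVP (with p functions on hydrogen), both on the geometries optimised in a conductor-like polarizable continuum model of acetonitrile, in electronic energy, raises the barrier, counted from the reactant at its lowest located minimum, by 12.4 kcal/mol. Swap the medium once more, and you find this: going from the gas phase to a conductor-like polarizable continuum model of acetonitrile at B3LYP-D3(BJ)/ma-def2-SVP (with p functions on hydrogen), both on the geometries optimised in a conductor-like polarizable continuum model of acetonitrile, in electronic energy, raises the barrier, counted from the reactant at its lowest located minimum, by 13.8 kcal/mol. At this level, and measured against the gas phase, the forecaster's guess that a polar aprotic medium would keep the barrier from growing did not hold. And the third medium? Going from the gas phase to a conductor-like polarizable continuum model of water at B3LYP-D3(BJ)/ma-def2-SVP (with p functions on hydrogen), both on the geometries optimised in a conductor-like polarizable continuum model of acetonitrile, in electronic energy, raises the barrier, counted from the reactant at its lowest located minimum, by 14.1 kcal/mol.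

Where does the step lead? The path closes with a reaction energy in electronic energy between the minima at the two ends of the path at ωB97M-V/def2-TZVP//B3LYP-D3(BJ)/ma-def2-SVP (with p functions on hydrogen) in a conductor-like polarizable continuum model of acetonitrile that comes to -28.0 kcal/mol. You also meet a reaction energy in electronic energy between the minima at the two ends of the path at B3LYP-D3(BJ)/ma-def2-SVP (with p functions on hydrogen) in a conductor-like polarizable continuum model of acetonitrile that comes to -26.2 kcal/mol. Next comes a reaction energy in electronic energy between the separate, relaxed molecules of the two sides at ωB97M-V/def2-TZVP//B3LYP-D3(BJ)/ma-def2-SVP (with p functions on hydrogen) in a conductor-like polarizable continuum model of acetonitrile that comes to -25.4 kcal/mol. The blind forecast of -36.0 kcal/mol for the reaction energy in electronic energy between the separate, relaxed molecules of the two sides at ωB97M-V/def2-TZVP//B3LYP-D3(BJ)/ma-def2-SVP (with p functions on hydrogen) in a conductor-like polarizable continuum model of acetonitrile came out 10.6 kcal/mol too low.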